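`OC[C@H]1C[CH2:5][CH2:2][O:6]1`

To make C5-H2 and to break C2-H2 and C5-C2 as drawn in `OC[C@H]1C[CH2:5][CH2:2][O:6]1>>OC[C@@H](C[CH3:5])[O+:6]=[CH-:2]`, what has to change at the reacting atoms, and how large is the barrier of the step? The bonds that change in this step: a carbon-hydrogen bond forms, a carbon-carbon bond breaks, a carbon-hydrogen bond breaks and a carbon-oxygen single bond becomes a double bond; the members of its class, steps that start from one molecule, drawn from two public data sets and recomputed here, share this pattern. The sorting looks at the changing bonds and at which of them share an atom, at nothing beyond in the molecule; the members hold up to 10 non-hydrogen atoms.

The reactant is a saturated five-membered ring of four carbons and one oxygen, O6. One ring carbon next to O6 is a stereocentre, and it bears a hydroxymethyl group and one hydrogen. The other ring neighbour of O6 is C2, a methylene carbon that carries H2 and a second hydrogen. C2 is bonded to C5, also a methylene carbon, and C5 is joined through one further methylene carbon to the stereocentre.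

H2 is bonded to C2 in the reactant and to C5 in the product. C5-C2 breaks, and the ring opens. C2-O6 rises to a double bond. At the saddle point three of the four named atoms form a ring, and the fourth lies outside it.

The product is an open chain. C5 is now the methyl end of an ethyl group on the stereocentre, and it bears three hydrogens, the former H2 among them. O6 bears a formal positive charge and is bonded to the stereocentre and to C2. C2 bears a formal negative charge and one hydrogen, and O6 is its sole other neighbour.

Both barriers count from the minimum at the reactant end of the path, at B3LYP-D3(BJ)/def2-SVP, with geometries and harmonic frequencies of that level, as an ideal gas at 298.15 K and 1 atm; in this class one molecule passes through the saddle point. Three terms lead from the electronic barrier to the free energy of activation: zero-point energy, thermal enthalpy, and minus the temperature times the entropy, each as a change. This step's barrier: 86.4 kcal/mol in electronic energy, 82.1 kcal/mol in free energy; the correction is -4.3 kcal/mol. Over 199 counted steps of the class: a median correction of -4.2 kcal/mol, -6.1 kcal/mol to -3.2 kcal/mol for four in five; this step's correction lies inside that range. On a further step of the class take 4.2 kcal/mol off the electronic barrier and keep a margin of 1.9 kcal/mol: that held in at least four of five counted steps. Here: 82.2 kcal/mol with the median correction, 82.1 kcal/mol by the calculation: 0.1 kcal/mol apart, inside the margin.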